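Two bonds have to be made in `CC(C)/[CH:4]=[S+:5]/[O-:7].C/[CH:9]=[CH:6]/c1ccoc1>>CC(C)[C@@H:4]1[S:5][O:7][C@H:9](C)[C@H:6]1c1ccoc1`: C4-C6 forms and O7-C9 forms. C4-S5 drops to a single bond. C6-C9 drops to a single bond. As drawn, from left to right, this step is a 1,3-dipolar cycloaddition of a sulfine (a thiocarbonyl oxide) to an alkene. This sulfine has two forms, and this step starts from the one with the larger group on carbon across from the oxygen; its barrier and reaction energy count from that form alone. In the sulfine, C4 carries one hydrogen and an isopropyl group and is double-bonded to S5. S5 bears a formal positive charge, and O7, bonded to it, bears a formal negative charge. In the alkene, C9 carries one hydrogen and a methyl group. C6 carries one hydrogen and a furan ring, attached through a ring carbon that is not next to the furan oxygen. The methyl group and the furan ring stand trans across C6-C9 as drawn. The sulfine carbon meets the alkene carbon that bears the furan ring, and the sulfine oxygen meets the one that bears the methyl group. The product has no formal charges and holds a five-membered ring of C4, S5, O7, C9 and C6. C4, C6 and C9 are stereocentres in the product, each drawn with a defined configuration. Every barrier is taken from the separated molecules; the geometries are those optimised in the gas phase, and a solvent model enters by single-point energies on them; one level serves throughout, B3LYP-D3(BJ)/def2-SVP, and the energies are electronic. This step's numbers are for its endo transition state. Endo and exo go by the alkene's methyl group here, and not by its aryl group. This step has a barrier of 6.9 kcal/mol in the gas phase and one of 8.4 kcal/mol in a conductor-like polarizable continuum model of toluene, and the shift is +1.5 kcal/mol. Looking at all 492 counted steps of this class, the shift of the barrier has +1.3 kcal/mol as its median and +0.7 kcal/mol to +1.9 kcal/mol as the span of eight in ten; this step belongs to those counted and lies within that span. When a further step of the class is taken up, its barrier in the gas phase plus 1.3 kcal/mol stands for the one in the conductor-like model of toluene, in most cases within 0.6 kcal/mol (so far does the span reach from its median); the margin takes up the spread of the shift: how near a continuum model comes to a real solvent is another matter. On the present step 6.9 kcal/mol plus 1.3 kcal/mol comes out at 8.2 kcal/mol, while the conductor-like model of toluene gives 8.4 kcal/mol; the gap, 0.2 kcal/mol, lies inside the margin; without the 1.3 kcal/mol of the rule the gap is 1.5 kcal/mol.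

How often such an estimate holds was counted on some computed cases of the class; for further cases it may hold less often.

A basis as small as def2-SVP describes oxidised sulfur poorly. B3LYP-D3(BJ)/def2-SVP puts this step's gas-phase barrier too low: on the same geometries ωB97M-V/def2-TZVP gives 17.9 kcal/mol.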